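Start with the drawings: `C[C@H:2]1[CH:3]=[C:9](C=O)[CH2:6][C:5]1=[O:8]` and `C[C@H:2]1[CH:3]=[C:9](c2ccc(C#N)cc2)[CH2:6][C:5]1=[O:8]`. Both molecules have a five-membered ring with a ketone in it. The ketone carbon C5 carries O8 and is bonded to C2, which bears the methyl group, and to the methylene carbon C6. The ring double bond is C3-C9. Only the group on C9 differs: formyl in one member, 4-cyanophenyl in the other.

The formyl member's step is `C[C@H:2]1[CH:3]=[C:9](C=O)[CH2:6][C:5]1=[O:8]>>C/[CH:2]=[CH:3]/[C:9](C=O)=[CH2:6].[C-:5]#[O+:8]`, and the 4-cyanophenyl member's is `C[C@H:2]1[CH:3]=[C:9](c2ccc(C#N)cc2)[CH2:6][C:5]1=[O:8]>>C/[CH:2]=[CH:3]/[C:9](c1ccc(C#N)cc1)=[CH2:6].[C-:5]#[O+:8]`. C2-C5 and C6-C5 break, and C5 leaves with O8 as carbon monoxide. In the open chain, C2-C3 rises to a double bond, C9-C6 rises to a double bond, and C3-C9 drops to a single bond; in the carbon monoxide, C5-O8 rises to a triple bond. The varied group is therefore not on an atom that loses a neighbour. C9 keeps all three of its neighbours, but it is bonded directly to C6, one of the two atoms that lose their bond to C5.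

Open questions for later me: what does swapping the group on C9 do to the barrier? How long are the two breaking bonds at each saddle point? Where does each step end?

Energies now. The level is ωB97M-V/def2-TZVP//B3LYP-D3(BJ)/def2-SVP in the gas phase and the energies are given in electronic energy, unless something else is named; a barrier is counted from the reactant at its lowest located minimum. In the calculation, going from the formyl member to the 4-cyanophenyl member raises the barrier in electronic energy above the reactant at its lowest located minimum at ωB97M-V/def2-TZVP//B3LYP-D3(BJ)/def2-SVP in the gas phase by 1.4 kcal/mol, from 52.9 kcal/mol to 54.3 kcal/mol.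

On to the transition states. By bond order is meant the Wiberg bond order in the IAO basis, by charge the IAO charge, at B3LYP-D3(BJ)/def2-SVP. The varied group stands next to C6. How long is C6-C5 in each member? C6-C5 at the transition state of the 4-cyanophenyl member, 2.04 Å, is longer than that bond at the transition state of the formyl member, 1.93 Å. And the bond on the methyl side of C5? C2-C5 at the transition state of the formyl member, 2.36 Å, is longer than that bond at the transition state of the 4-cyanophenyl member, 2.20 Å.

Now each member on its own. C6-C5 at the transition state of the formyl member, 1.93 Å, is shorter than C2-C5, 2.36 Å. Length and progress are separate questions, and for progress, at the transition state of the formyl member, C6-C5 is less advanced than C2-C5. In the other member, C2-C5 at the transition state of the 4-cyanophenyl member, 2.20 Å, is longer than C6-C5, 2.04 Å.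

What about charge on the reacting atoms? The two members are about the same in the charge on C2 and the charge on C5, all at the transition state. C6, the atom beside the varied group, carries -0.25 e on C6 at the transition state of the formyl member, against -0.27 e on C6 at the transition state of the 4-cyanophenyl member. For position along the path, the transition state is central in both members.

Next, the far end of the step, with the diene and carbon monoxide apart. The reaction energy in electronic energy between the separate, relaxed molecules of the two sides at ωB97M-V/def2-TZVP//B3LYP-D3(BJ)/def2-SVP in the gas phase for the formyl member, 24.5 kcal/mol, and that for the 4-cyanophenyl member, 24.4 kcal/mol, are about the same.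

For the pair of barriers from the geometry method, the barrier in electronic energy above the reactant at its lowest located minimum at B3LYP-D3(BJ)/def2-SVP in the gas phase for the formyl member, 49.6 kcal/mol, is lower than that for the 4-cyanophenyl member, 52.4 kcal/mol.

Does the barrier go with the C6-C5 distance at the transition state?

In this pair the lower barrier in electronic energy above the reactant at its lowest located minimum at ωB97M-V/def2-TZVP//B3LYP-D3(BJ)/def2-SVP in the gas phase goes with the shorter C6-C5 distance at the transition state.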